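`COC[C:5](COC)=[C:2]=O.CO[C:7]#[CH:3]`

I start with what stays the same. One reactant is `[CH:3]#[C:7]OC` in both reactions, with C7 bearing the methoxy group and C3 bearing a hydrogen. The other reactant always holds the same chain: C5 double-bonded to C2, and C2 double-bonded to oxygen. Two bonds form in each reaction, C5-C7 and C2-C3. The product is a four-membered ring carrying a carbonyl oxygen. I write the methoxymethyl reaction out: `COC[C:5](COC)=[C:2]=O.CO[C:7]#[CH:3]>>COC[C:5]1(COC)[C:2](=O)[CH:3]=[C:7]1OC`. I write the fluoro reaction out too: `O=[C:2]=[C:5](F)F.CO[C:7]#[CH:3]>>CO[C:7]1=[CH:3][C:2](=O)[C:5]1(F)F`.

Now what differs. `COC[C:5](=[C:2]=O)COC` has two methoxymethyl groups on C5. `O=[C:2]=[C:5](F)F` has two fluorine atoms on C5. That is the one change, and it sits directly on an atom that gains a new bond. C2, its neighbour, gains the other new bond.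

I put down what is open. How high is each barrier? What do C5-C7 and C2-C3 look like at each transition state? Where does each step end?

Barriers next, and I fix the convention: unless something else is named, barriers are counted from the separated molecules and given in electronic energy, in the gas phase, at ωB97M-V/def2-TZVP//B3LYP-D3(BJ)/def2-SVP. In the calculation, from the fluoro member to the methoxymethyl member the barrier in electronic energy above the separated molecules at ωB97M-V/def2-TZVP//B3LYP-D3(BJ)/def2-SVP in the gas phase goes up by 16.0 kcal/mol, from 2.9 kcal/mol to 18.9 kcal/mol.

Now the transition states, and I need a definition: by bond order is meant the Wiberg bond order in the IAO basis, by charge the IAO charge, at B3LYP-D3(BJ)/def2-SVP. I place each one on the path: the transition state is early in both members. The bond on the changed atom is C5-C7, and its companion is C2-C3. Which of the two stands further along in the fluoro member? C2-C3 is further along than C5-C7 at the transition state of the fluoro member. And in the methoxymethyl member? At the transition state of the methoxymethyl member, C2-C3 is further along than C5-C7.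

C5 carries the change, and I go there for the charge. The charge on C5 at the transition state of the fluoro member, 0.34 e, is more positive than that at the transition state of the methoxymethyl member, -0.19 e. C2 is its neighbour, and I read it next. The charge on C2 at the transition state of the methoxymethyl member, 0.31 e, is more positive than that at the transition state of the fluoro member, 0.28 e. Then the carbon with the hydrogen, C3: the charge on C3 at the transition state of the fluoro member, -0.28 e, is more negative than that at the transition state of the methoxymethyl member, -0.24 e. Then the carbon with the methoxy group, C7: the charge on C7 at the transition state of the fluoro member, 0.24 e, is more negative than that at the transition state of the methoxymethyl member, 0.30 e.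

How evenly do the two new bonds change? The synchronicity at the transition state of the methoxymethyl member, 0.33, is larger than that at the transition state of the fluoro member, 0.20. Where does each step end? The reaction energy in electronic energy between the separate, relaxed molecules of the two sides at ωB97M-V/def2-TZVP//B3LYP-D3(BJ)/def2-SVP in the gas phase for the methoxymethyl member, -57.9 kcal/mol, is higher than that for the fluoro member, -86.1 kcal/mol. Back to the barriers for a moment, with a second set of energies. The barrier in electronic energy above the separated molecules at B3LYP-D3(BJ)/def2-SVP in the gas phase for the fluoro member, -2.3 kcal/mol, is lower than that for the methoxymethyl member, 12.1 kcal/mol.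

How far have the two new bonds come on average? The mean share of their change in bond order that the two forming bonds have made at the transition state of the fluoro member, 14%, is smaller than that at the transition state of the methoxymethyl member, 37%. Does this mean share go along with the barrier here?

In this pair the lower barrier in electronic energy above the separated molecules at ωB97M-V/def2-TZVP//B3LYP-D3(BJ)/def2-SVP in the gas phase goes with the smaller mean share of their change in bond order that the two forming bonds have made at the transition state.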